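Notes for later. Start with what sits where, as drawn: `C[C:2](=O)[N:7](C)/[C:5](C)=[N:6]/c1ccncc1>>C[C:2](=O)[N:6](c1ccncc1)/[C:5](C)=[N:7]/C`.

Left side. C2 is the carbonyl carbon of an acetyl group, and it is bonded to N7. N7 carries a methyl group and is also bonded to C5. C5 has a methyl group of its own and is double-bonded to N6. N6 bears the pyridyl ring, attached through the carbon para to the ring nitrogen. So the reacting atoms form a chain, C2, N7, C5, N6, and the centre of the molecule is an amidine unit: C5 with its two nitrogens, the acetyl group sitting on the nitrogen that has the methyl group.

Right side. The atoms and the substituents are all still there. The acetyl group now stands on N6, which keeps the pyridyl ring. N7 keeps its methyl group and is double-bonded to C5. C5 keeps its methyl group and stays bonded to both nitrogens. The carbonyl oxygen stays on C2, and the pyridyl ring is drawn the same on both sides.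

So this is a shift of the acetyl group from one amidine nitrogen to the other, and reactant and product are isomers. Bookkeeping for the four bonds that change: C2-N6 forms. C2-N7 breaks. N7-C5 rises to a double bond. C5-N6 drops to a single bond. The carbon skeleton of the amidine unit is untouched, and C2 is the one atom that swaps its nitrogen partner.

Each number in a solvent rests on single points at the gas-phase geometries, in electronic energy at B3LYP-D3(BJ)/def2-SVP, and is set against the gas phase; the barrier is counted from the minimum at the reactant end of the path; up to 0.5 kcal/mol counts as about the same. For this shift of the acetyl group the calculation finds a barrier of 29.5 kcal/mol in the gas phase. For acetonitrile, the conductor-like model lowers the barrier by 2.8 kcal/mol; SMD lowers it by 2.8 kcal/mol. For toluene, the conductor-like model lowers the barrier by 1.5 kcal/mol; SMD lowers it by 1.6 kcal/mol. Acetonitrile leaves the barrier 1.3 kcal/mol below where toluene leaves it, both in the conductor-like model. The charges are IAO charges. The labelled atoms are, as drawn, the acetyl carbon C2, the methyl-bearing nitrogen N7, the amidine carbon C5 and the aryl-bearing nitrogen N6: C2-N6 forms, C2-N7 breaks, N7-C5 rises to a double bond and C5-N6 drops to a single bond. The labelled atoms bear about as much charge, whatever its sign, at the transition state as at the reactant end of the path. In every 100 steps computed alike whose labelled atoms bear about as much charge, signs aside, at the transition state, acetonitrile in the conductor-like model lowers the barrier in 51, raises it in 16 and leaves it about the same in 33: this step belongs to the 51 with the lower barrier; in SMD acetonitrile lowers this step's barrier.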